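How high is the barrier of this step, and which of the numbers quoted for it is "the barrier"?

Begin with the groups on the reacting atoms in `Fc1ccc([C:7]#[N+:4][CH2-:2])cc1.c1ccc([C:1]#[CH:3])nc1>>Fc1ccc([C:7]2=[N:4][CH2:2][C:1](c3ccccn3)=[CH:3]2)cc1`. C7 carries the fluorophenyl ring and is bonded to N4, and N4 is bonded to the methylene end C2. In the other molecule C1 carries the pyridyl group, and C3 is the terminal carbon with its hydrogen. The step drawn here, read from left to right, is a 1,3-dipolar cycloaddition of a nitrile ylide to an alkyne. Two bonds form, C7-C3 and C2-C1. The product has a five-membered ring.

From these structures one would expect a very reactive dipole. The forecaster reasoned that the highest occupied orbital of the ylide lay very high and sat mainly on C2, but was probably mistaken about the site, since in such a nitrile ylide that orbital is usually held to be largest on the nitrile carbon, C7. It argued that the pyridyl group would lower the empty orbital of the alkyne, so that electrons should flow from dipole to alkyne. The fluorophenyl group was thought to temper this only slightly. The forecaster judged that joining C2 to the substituted carbon C1 would add to the barrier compared with the other orientation. For the overall energy, the forecaster reasoned that two pi bonds would be traded for two carbon-carbon sigma bonds. It expected the high-energy dipole to be consumed and energy to be released.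

An energy now needs a convention: barriers are counted from the separated molecules; unless something else is named they are given in electronic energy, in the gas phase, at ωB97M-V/def2-TZVP//B3LYP-D3(BJ)/def2-SVP. For this step the calculation gives a barrier of 5.9 kcal/mol in electronic energy above the separated molecules at ωB97M-V/def2-TZVP//B3LYP-D3(BJ)/def2-SVP in the gas phase. The blind forecast of 8.0 kcal/mol for the barrier in electronic energy above the separated molecules at ωB97M-V/def2-TZVP//B3LYP-D3(BJ)/def2-SVP in the gas phase was 2.1 kcal/mol too high.

That bare electronic figure leaves out vibration. Zero-point energy is the vibrational energy that a molecule keeps even at absolute zero. With that term included, the saddle point stands at a barrier of 6.5 kcal/mol in electronic energy with zero-point energy above the separated molecules at ωB97M-V/def2-TZVP//B3LYP-D3(BJ)/def2-SVP in the gas phase. Enthalpy comes next, with a barrier of 6.5 kcal/mol in enthalpy above the separated molecules at ωB97M-V/def2-TZVP//B3LYP-D3(BJ)/def2-SVP in the gas phase. Free energy is the next kind, and here the saddle point has a barrier of 17.9 kcal/mol in free energy (harmonic, 1 atm) above the separated molecules at ωB97M-V/def2-TZVP//B3LYP-D3(BJ)/def2-SVP in the gas phase. Treating the low modes differently leaves a barrier of 19.9 kcal/mol in free energy (low modes after Grimme, 1 atm) above the separated molecules at ωB97M-V/def2-TZVP//B3LYP-D3(BJ)/def2-SVP in the gas phase. The final choice is the standard state, where the harmonic treatment shows a barrier of 16.0 kcal/mol in free energy (harmonic, 1 M) above the separated molecules at ωB97M-V/def2-TZVP//B3LYP-D3(BJ)/def2-SVP in the gas phase. Its low-mode counterpart is a barrier of 18.0 kcal/mol in free energy (low modes after Grimme, 1 M) above the separated molecules at ωB97M-V/def2-TZVP//B3LYP-D3(BJ)/def2-SVP in the gas phase.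

Now to where the step leads. The path ends with a reaction energy in electronic energy between the minima at the two ends of the path at ωB97M-V/def2-TZVP//B3LYP-D3(BJ)/def2-SVP in the gas phase that comes to -95.2 kcal/mol. The geometry method shows a reaction energy in electronic energy between the minima at the two ends of the path at B3LYP-D3(BJ)/def2-SVP in the gas phase that comes to -91.2 kcal/mol. The two sides yield a reaction energy in electronic energy between the separate, relaxed molecules of the two sides at ωB97M-V/def2-TZVP//B3LYP-D3(BJ)/def2-SVP in the gas phase that comes to -100.1 kcal/mol. The blind forecast of -66.0 kcal/mol for the reaction energy in electronic energy between the separate, relaxed molecules of the two sides at ωB97M-V/def2-TZVP//B3LYP-D3(BJ)/def2-SVP in the gas phase was 34.1 kcal/mol too high.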